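The question: along the path of `CC(C)(C)[CH:2]=[C:8]=O.COC=[C:7]=[O:6]>>CO/C=[C:7]1\[C@@H:2](C(C)(C)C)[C:8](=O)[O:6]1`, which bonds change, in what sequence, and how high is the barrier?

Read the structures as drawn. C2 carries the tert-butyl group and one hydrogen and is double-bonded to C8, the central carbon of its ketene, which also bears a doubly bonded oxygen. C7 is the central carbon of the other ketene: it is double-bonded to O6 on one side and, on the other, to a carbon that carries the methoxy group and one hydrogen. The tert-butyl group thus stands on one reacting carbon, and the methoxy group stands next to another. The product as drawn holds a four-membered lactone ring. Its ring atoms are C7, C2, C8 and O6. C2 keeps the tert-butyl group, C8 keeps its doubly bonded oxygen, and C7 stays double-bonded to the methoxy-bearing carbon outside the ring. Two bonds form, C2-C7 and C8-O6. C2-C8 drops to a single bond, and C7-O6 drops to a single bond.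

As drawn, from left to right, this step is a [2+2] cycloaddition of two ketenes to a 4-alkylidene beta-lactone (the diketene type).

From these structures alone one would expect the electronics to decide the sequence. The forecaster reasoned that the terminal carbon of a ketene would be electron rich and its central carbon electron poor. C2 should then be the nucleophile, and C7 should be the electrophile. The forecaster expected C2 to attack C7 first, and that O6 would close onto C8 only then. The forecaster pictured a path in two stages. The forecaster concluded that the transition state would be central. The forecaster argued that the methoxy group would make C7 less electrophilic than in a bare ketene. The forecaster thought that the tert-butyl group would hinder the union of the two partners. Both substituents should therefore push the barrier up, and a barrier in the high range for a ketene dimerization would be the forecaster's figure.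

Now the path, from the reactant end to the product end, with the two distances C2-C7 and C8-O6 as the things to watch. Barriers are counted from the complex of the two partners; unless something else is named they are given in electronic energy, in the gas phase, at B3LYP-D3(BJ)/def2-SVP. The charges are IAO charges and the bond orders are of Wiberg's kind, in the IAO basis.

For the two new bonds, at 25% of the stretch of the path in which the bonds change the electronic energy at B3LYP-D3(BJ)/def2-SVP in the gas phase is 14.3 kcal/mol above the complex of the two partners, with C2-C7 at 2.08 Å (bond order 0.30), C8-O6 at 2.66 Å (0.05).

Where on this stretch does the transition state lie? The transition state comes at 41% of the stretch of the path in which the bonds change. How high is that saddle point? The climb comes out as a 17.4 kcal/mol barrier in electronic energy above the complex of the two partners at B3LYP-D3(BJ)/def2-SVP in the gas phase. Beside it stands an 18.1 kcal/mol barrier in electronic energy above the complex of the two partners at ωB97M-V/def2-TZVP//B3LYP-D3(BJ)/def2-SVP in the gas phase. The blind forecast of 28.0 kcal/mol for the barrier in electronic energy above the complex of the two partners at B3LYP-D3(BJ)/def2-SVP in the gas phase came out 10.6 kcal/mol too high. As to the position of the transition state, the blind forecast that the transition state would be central does not hold: judged by how far the bond changes have come, the transition state is early.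

Do the two new bonds change together or one after the other? C2-C7 reaches half of its change at 36% of the stretch of the path in which the bonds change, and C8-O6 reaches half of its change at 69% of that stretch. At the transition state, C8-O6 is less advanced than C2-C7. Now the sequence. The blind forecast that C2-C7 would change before C8-O6 along the path holds: along the path C8-O6 lags behind C2-C7.

The shape of the path is the remaining matter. The forecast that the path would run in two stages does not hold: the path has a single stage.

Past the saddle point the thing to look at is the ring closure between O6 and C8, with the same two distances read once more. At 76% of the stretch of the path in which the bonds change the electronic energy at B3LYP-D3(BJ)/def2-SVP in the gas phase is 2.1 kcal/mol above the complex of the two partners, with C2-C7 at 1.55 Å (bond order 0.91), C8-O6 at 1.74 Å (0.62). At 76% of that stretch the path is not yet at its end: the energy there lies 37.1 kcal/mol above the minimum at the product end of the path. The calculation gives a reaction energy of -35.0 kcal/mol in electronic energy between the minima at the two ends of the path at B3LYP-D3(BJ)/def2-SVP in the gas phase.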